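`C[C:1](=O)[C@:8]1(C)[CH:2]=[CH:5][C:6](CC#N)=[CH:7]1`

Take two bonds, C1-C7 and C1-C8, and find them in the reaction as drawn: `C[C:1](=O)[C@:8]1(C)[CH:2]=[CH:5][C:6](CC#N)=[CH:7]1>>C[C:1](=O)[C@@H:7]1[C:8](C)=[CH:2][CH:5]=[C:6]1CC#N`. The step drawn here, read from left to right, is a [1,5]-sigmatropic shift of an acyl group around a cyclopentadiene ring.

Which of the two bonds is there at the start? You find C1-C8 in the reactant and C1-C7 in the product, so C1-C7 forms and C1-C8 breaks.

What is the reactant, then? It is a five-membered carbon ring whose atoms run C8, C2, C5, C6, C7. C8 is the one ring atom with four single bonds, and the two ring double bonds are C5-C2 and C7-C6.

What does C8 carry? It holds a methyl group and the acetyl group, whose carbonyl carbon is C1. C1 keeps its own methyl group and its oxygen throughout. Now go round the ring. C2, C5 and C7 each carry one hydrogen, and C6 carries the cyanomethyl group, a methylene with a cyano group at its end. The acetyl group therefore starts on a ring carbon that also holds a methyl group. It arrives at a ring carbon that holds one hydrogen and stands next to the carbon with the cyanomethyl group.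

What happens to the ring bonds? C5-C2 drops to a single bond and C7-C6 drops to a single bond, while C8-C2 rises to a double bond and C6-C5 rises to a double bond.

Now read the product. It has the same five ring atoms, and C7 is now the ring atom with four single bonds, holding the acetyl group, its hydrogen, C8 and C6. C8 keeps its methyl group and C6 keeps its cyanomethyl group, and each of these two atoms is now part of a ring double bond. Those two double bonds are joined through C5-C2.

Does any hydrogen change its atom? Each ring hydrogen stays where it was, on C2, C5 and C7. And the stereocentre? The reactant has it at C8, and the product has it at C7.

Counted from the minimum at the reactant end of the path, the energies are electronic, at B3LYP-D3(BJ)/def2-SVP in the gas phase; how far a bond has come is measured by the share made of its change in Wiberg bond order from end to end of the path. The step has a barrier of 17.7 kcal/mol and a reaction energy of -3.5 kcal/mol. The saddle point in numbers: C1-C7 1.95 Å (bond order 0.39) and C1-C8 1.95 Å (bond order 0.41). There the two forming and breaking bonds have come 48% of their way on the mean; in its class, 138 steps computed alike, the median is 50% and eight of ten lie between 48% and 52%: this step lies at the lower edge of that span, within a point of its end. Up to a reaction energy of -1.4 kcal/mol, their median, these steps make up the half with the lower reaction energies, with saddle points at a median of 49%; the other half at 51%: in this class the bonds have come less far at the saddle points of the steps with the lower reaction energies; this step is of the half with the lower reaction energies. Over 154 classes computed alike the classes' saddle points lie at a median of 26% in the most downhill third of the classes, by their median reaction energies (-108.0 kcal/mol to -35.0 kcal/mol), of 39% in the middle third and of 51% in the third at the uphill end (-10.0 kcal/mol to +38.3 kcal/mol); this step's class, at -1.4 kcal/mol, stands in the last third; for related steps textbooks know this direction, the more downhill the earlier the saddle point, as the Hammond postulate. Within 2 points of the median of this step's class: there lie eight of ten or more of its steps, and so much a next step of the class has to allow for; less far the lower that next step's reaction energy.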